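`CO[C:5]1=[CH:3][C:8](=O)[C@@H:6]1C1OCCO1`

Notes to self: one step, three levels. The reactant has a four-membered ring made of C3, C5, C6 and C8. C5 carries the methoxy group and is double-bonded to C3, which bears one hydrogen. C8, next to C3, is the carbonyl carbon. C6 lies in the ring between C8 and C5, and it bears one hydrogen plus a five-membered ring with two oxygens, attached through the carbon between those oxygens. The carbonyl carbon and the carbon with that oxygen ring are joined by the ring bond C8-C6.

Written out, the step is `CO[C:5]1=[CH:3][C:8](=O)[C@@H:6]1C1OCCO1>>CO/[C:5]([CH:3]=[C:8]=O)=[CH:6]\C1OCCO1`. As drawn, from left to right, this step is an electrocyclic ring opening of a cyclobutenone to a vinylketene.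

Reading one side against the other: C8-C6 breaks, and the four-membered ring is gone. C8-C3 rises to a double bond, C5-C6 rises to a double bond, and C3-C5 drops to a single bond. The methoxy group stays on C5, and the ring with two oxygens stays on C6.

Questions for this step: how high is the saddle point above the reactant? What is the reaction energy between the two sides? How far do those numbers differ from one level to another?

The saddle point and the minima on both sides were optimised at B3LYP-D3(BJ)/def2-SVP, and each other level below is a single point on those structures. For the energies, what follows is electronic energy at B3LYP-D3(BJ)/def2-SVP in the gas phase wherever nothing else is named, with each barrier counted from the reactant at its lowest located minimum.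

Start with the level of the geometries. Breaking into the four-membered ring takes a barrier of 24.7 kcal/mol in electronic energy above the reactant at its lowest located minimum at B3LYP-D3(BJ)/def2-SVP in the gas phase. Between the two sides of the step lies a reaction energy in electronic energy between the separate, relaxed molecules of the two sides at B3LYP-D3(BJ)/def2-SVP in the gas phase that comes to 6.0 kcal/mol.

Next comes B3LYP/6-31G(d), as a single point. Here the step shows a barrier of 25.3 kcal/mol in electronic energy above the reactant at its lowest located minimum at B3LYP/6-31G(d)//B3LYP-D3(BJ)/def2-SVP in the gas phase. The two sides are separated by a reaction energy in electronic energy between the separate, relaxed molecules of the two sides at B3LYP/6-31G(d)//B3LYP-D3(BJ)/def2-SVP in the gas phase that comes to 6.5 kcal/mol. Now the shift of that barrier: set against B3LYP-D3(BJ)/def2-SVP, B3LYP/6-31G(d)//B3LYP-D3(BJ)/def2-SVP moves the barrier, counted from the reactant at its lowest located minimum, by 0.6 kcal/mol, which counts as about the same, both in electronic energy in the gas phase.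

One level remains, again as a single point on the same structures. The saddle point now stands at a barrier of 27.1 kcal/mol in electronic energy above the reactant at its lowest located minimum at M06-2X/def2-TZVP//B3LYP-D3(BJ)/def2-SVP in the gas phase. Reactant and product are separated by a reaction energy in electronic energy between the separate, relaxed molecules of the two sides at M06-2X/def2-TZVP//B3LYP-D3(BJ)/def2-SVP in the gas phase that comes to 5.6 kcal/mol. Last, the shift of this barrier: set against B3LYP-D3(BJ)/def2-SVP, M06-2X/def2-TZVP//B3LYP-D3(BJ)/def2-SVP raises the barrier, counted from the reactant at its lowest located minimum, by 2.4 kcal/mol, both in electronic energy in the gas phase.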